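The forecaster's first thought on seeing `CC[N+:9](=[CH2:1])[O-:7].c1coc([C:6]#[CH:3])n1>>CC[N:9]1[CH2:1][C:6](c2ncco2)=[CH:3][O:7]1` was that both new bonds would grow within the same transition state, with unequal advancement. The step drawn here, read from left to right, is a 1,3-dipolar cycloaddition of a nitrone to an alkyne. Partner A is `[CH2:1]=[N+:9]([O-:7])CC`, which bears C1, O7 and N9, and partner B is `[CH:3]#[C:6]c1ncco1`, which bears C3 and C6.

In the drawing C1 is the methylene end of the nitrone, double-bonded to N9, which carries the ethyl group and O7. N9 has the formal positive charge and O7 the formal negative one. C6 is the alkyne carbon bearing the oxazole ring, and C3 is the terminal alkyne carbon with its hydrogen. C1-C6 and O7-C3 form, so a five-membered ring closes over N9, C1, C6, C3 and O7. C1-N9 drops to a single bond, and the ring keeps a double bond at C6-C3.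

The forecaster mistook C1 for the more nucleophilic end, which in a nitrone is the oxygen, O7. It reasoned, also mistakenly, that the oxazole ring would make C6 the better acceptor, whereas such an electron-withdrawing ring does that for the far carbon, C3. The contact between O7 and C3 was thought to be the softer one. The forecaster concluded that C1-C6 should be the shorter of the two forming bonds at the saddle point.

The forecaster thought an alkyne should react somewhat more slowly than a comparable alkene because its in-plane pi bond would have to bend away from linearity. The oxazole ring was expected to activate the alkyne only mildly. An unsubstituted nitrone carbon should be small enough to help, and the forecaster judged that the barrier would sit in the typical range for modestly activated alkynes. The forecaster pictured a partly bent alkyne at the saddle point and expected the saddle to be central.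

On to the calculation. The setting, unless another is named: electronic energy, ωB97M-V/def2-TZVP//B3LYP-D3(BJ)/def2-SVP, the gas phase, with a barrier measured from the complex of the two partners. The optimised saddle point has a single imaginary frequency of 380i cm-1, and along the path the bonds change in one stage.

For the height of the step, the calculation gives a barrier that comes to 14.6 kcal/mol above the complex of the two partners, in electronic energy at ωB97M-V/def2-TZVP//B3LYP-D3(BJ)/def2-SVP in the gas phase. The blind forecast of 15.5 kcal/mol for the barrier in electronic energy above the complex of the two partners at ωB97M-V/def2-TZVP//B3LYP-D3(BJ)/def2-SVP in the gas phase turned out 0.9 kcal/mol too high, which counts as a hit. The whole step comes with a -49.5 kcal/mol reaction energy between the minima at the two ends of the path, in electronic energy at ωB97M-V/def2-TZVP//B3LYP-D3(BJ)/def2-SVP in the gas phase.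

Now the geometry of the saddle point, one forming bond at a time. The carbon-carbon contact comes out with C1-C6 measuring 2.22 Å at the transition state. The forecast of 2.22 Å for C1-C6 turned out exactly right, which counts as a hit. The carbon-oxygen contact comes out with O7-C3 measuring 2.06 Å. The forecast of 2.38 Å for O7-C3 turned out 0.32 Å too long. The guess that C1-C6 would be the shorter of the two forming bonds does not hold: O7-C3 is the shorter. The ring product, for scale, has C1-C6 measuring 1.51 Å at the product end of the path and O7-C3 measuring 1.34 Å.

Next, the electronic side. Bond orders are Wiberg bond orders in the IAO basis and charges are IAO charges, at B3LYP-D3(BJ)/def2-SVP. On the frontier orbitals, the gap from the HOMO of partner A to the LUMO of partner B at B3LYP-D3(BJ)/def2-SVP, 4.8 eV, is smaller than the gap from the HOMO of partner B to the LUMO of partner A at B3LYP-D3(BJ)/def2-SVP, 6.1 eV. Charge between the two molecules at the saddle point: partner A has given up 0.10 e of charge at the transition state, and partner B has taken up 0.10 e of charge at the transition state.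

The forming bonds show a bond order of 0.31 for C1-C6 at the transition state and a bond order of 0.35 for O7-C3. The bonds already present in the partners show a bond order of 1.43 for C1-N9, a bond order of 2.40 for C6-C3 and a bond order of 1.22 for N9-O7. How far along is the step at this point? On average the two forming bonds stand at 30% of their change in bond order. The blind forecast that the transition state would be central does not hold: the saddle point is early.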